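`COC(=O)C[CH:1](CC(=O)OC)[S:2][S@@:4](C)=[O:3]`

Two arms, each a methylene group carrying a methyl ester, sit on C1 in `COC(=O)C[CH:1](CC(=O)OC)[S:2][S@@:4](C)=[O:3]`, and the same carbon also bears H1 and S2. S2 is bonded to S4, which carries a methyl group and is drawn with a double bond to O3. The hydrogen on C1 and the oxygen on S4 thus stand at the two ends of a chain of four heavy atoms, O3, S4, S2 and C1. The step as drawn is `COC(=O)C[CH:1](CC(=O)OC)[S:2][S@@:4](C)=[O:3]>>COC(=O)C[C:1](CC(=O)OC)=[S:2].C[S:4][OH:3]`. The step drawn here, read from left to right, is a syn elimination of a thiosulfinate over five centres, giving a thiocarbonyl compound and a sulfenic acid.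

Reading across the arrow, H1-O3 forms, while H1-C1 and S2-S4 break. C1-S2 rises to a double bond and S4-O3 drops to a single bond. On the right, S2 is bound to C1 alone, with both ester arms still on that carbon, and S4 holds the methyl group and O3, which now carries the former H1. At the saddle point the reacting atoms form a ring of five atoms. That saddle point and the minima on both sides were optimised at B3LYP-D3(BJ)/def2-SVP in the gas phase, and every other level here is a single point on those structures.

How high is the barrier at the geometry's own level? What do the three other levels give for it? Barriers are counted from the reactant at its lowest located minimum; unless something else is named they are given in electronic energy, in the gas phase, at B3LYP-D3(BJ)/def2-SVP. For this saddle point the calculation arrives at a barrier of 16.4 kcal/mol in electronic energy above the reactant at its lowest located minimum at B3LYP-D3(BJ)/def2-SVP in the gas phase. The first single point yields a barrier of 20.4 kcal/mol in electronic energy above the reactant at its lowest located minimum at B3LYP-D3(BJ)/6-31G(d)//B3LYP-D3(BJ)/def2-SVP in the gas phase. On that basis set, a change of functional gives a barrier of 19.8 kcal/mol in electronic energy above the reactant at its lowest located minimum at M06-2X/6-31G(d)//B3LYP-D3(BJ)/def2-SVP in the gas phase. The remaining single point, with functional and basis set both changed, yields a barrier of 22.8 kcal/mol in electronic energy above the reactant at its lowest located minimum at ωB97X-D/6-311+G(d,p)//B3LYP-D3(BJ)/def2-SVP in the gas phase.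

What energy separates the two sides of the step, the reactant on one and the thiocarbonyl compound with the sulfenic acid on the other? The geometry's own level assigns this step a 14.8 kcal/mol reaction energy in electronic energy between the separate, relaxed molecules of the two sides at B3LYP-D3(BJ)/def2-SVP in the gas phase. The first single point yields a 16.2 kcal/mol reaction energy in electronic energy between the separate, relaxed molecules of the two sides at B3LYP-D3(BJ)/6-31G(d)//B3LYP-D3(BJ)/def2-SVP in the gas phase. The change of functional gives an 11.2 kcal/mol reaction energy in electronic energy between the separate, relaxed molecules of the two sides at M06-2X/6-31G(d)//B3LYP-D3(BJ)/def2-SVP in the gas phase. The remaining single point yields a 9.0 kcal/mol reaction energy in electronic energy between the separate, relaxed molecules of the two sides at ωB97X-D/6-311+G(d,p)//B3LYP-D3(BJ)/def2-SVP in the gas phase.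

How far does each single-point barrier stand from the one at the geometry's own level? Taking the levels in the order used above, set against B3LYP-D3(BJ)/def2-SVP, B3LYP-D3(BJ)/6-31G(d)//B3LYP-D3(BJ)/def2-SVP raises the barrier, counted from the reactant at its lowest located minimum, by 4.0 kcal/mol, both in electronic energy in the gas phase. Next, set against B3LYP-D3(BJ)/def2-SVP, M06-2X/6-31G(d)//B3LYP-D3(BJ)/def2-SVP raises the barrier, counted from the reactant at its lowest located minimum, by 3.4 kcal/mol, both in electronic energy in the gas phase. For the remaining level, set against B3LYP-D3(BJ)/def2-SVP, ωB97X-D/6-311+G(d,p)//B3LYP-D3(BJ)/def2-SVP raises the barrier, counted from the reactant at its lowest located minimum, by 6.4 kcal/mol, both in electronic energy in the gas phase. Outside that comparison, ωB97M-V/def2-TZVP, which benchmarks usually find more accurate, gives this step a barrier of 26.5 kcal/mol and a reaction energy of +18.0 kcal/mol on the same geometries.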